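What is the barrier of the step `c1c(C2OCCO2)[c:6]([O:5][CH2:2][CH:7]=[CH2:8])[cH:11][cH:3][cH:9]1>>C1=C(C2OCCO2)[C:6](=[O:5])[C@H:11]([CH2:8][CH:7]=[CH2:2])[CH:3]=[CH:9]1`, given that one saddle point can be quoted as several numbers?

C11-C8 forms and O5-C2 breaks. In the same step C6-O5 rises to a double bond, C2-C7 rises to a double bond and C7-C8 drops to a single bond. Inside the six-membered ring, C11-C6 and C11-C3 drop to single bonds and C3-C9 rises to a double bond. The allyl chain thus lets go of O5 at its end C2 and is attached to C11 through its other end, C8. The five-membered ring with its two oxygens stays as drawn. As drawn, from left to right, this step is a Claisen-type [3,3]-sigmatropic rearrangement of an allyl vinyl or allyl aryl ether, sulfide or amine. The atoms C2, O5, C6, C11, C8 and C7 make up the ring of the saddle point, which has a boat shape.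

Three questions are open. How high is that saddle point? How does the number move from one kind of energy to the next? From which point on the path does the count start?

Unless the sentence names something else, read every energy as electronic energy at ωB97M-V/def2-TZVP on geometries from B3LYP-D3(BJ)/def2-SVP in the gas phase and every barrier as measured from the reactant at its lowest located minimum. The bare electronic energy is the natural place to begin, and there the calculation has a barrier of 42.2 kcal/mol above the reactant at its lowest located minimum, in electronic energy at ωB97M-V/def2-TZVP//B3LYP-D3(BJ)/def2-SVP in the gas phase. The next term is the zero-point energy, which gives a barrier of 40.5 kcal/mol above the reactant at its lowest located minimum, in electronic energy with zero-point energy at ωB97M-V/def2-TZVP//B3LYP-D3(BJ)/def2-SVP in the gas phase. The enthalpy stands at a barrier of 40.3 kcal/mol above the reactant at its lowest located minimum, in enthalpy at ωB97M-V/def2-TZVP//B3LYP-D3(BJ)/def2-SVP in the gas phase. The step to free energy, with every mode treated as harmonic, brings a barrier of 41.3 kcal/mol above the reactant at its lowest located minimum, in free energy (harmonic, 1 atm) at ωB97M-V/def2-TZVP//B3LYP-D3(BJ)/def2-SVP in the gas phase. With the low modes handled after Grimme, the free energy comes to a barrier of 41.0 kcal/mol above the reactant at its lowest located minimum, in free energy (low modes after Grimme, 1 atm) at ωB97M-V/def2-TZVP//B3LYP-D3(BJ)/def2-SVP in the gas phase.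

One choice remains within the free energy. The standard state of a dissolved species is a fixed reference concentration at which its free energy is quoted. On that footing the low-mode treatment gives a barrier of 41.0 kcal/mol above the reactant at its lowest located minimum, in free energy (low modes after Grimme, 1 M) at ωB97M-V/def2-TZVP//B3LYP-D3(BJ)/def2-SVP in the gas phase.

Now the starting point. One molecule rearranges here, so there are no separated partners and no complex to count from. The zero can still be the reactant at its lowest located minimum or the minimum that the path itself leaves from. The second of these gives a barrier of 42.2 kcal/mol above the minimum at the reactant end of the path, in electronic energy at ωB97M-V/def2-TZVP//B3LYP-D3(BJ)/def2-SVP in the gas phase.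

Where does the step lead? The path closes with a 9.0 kcal/mol reaction energy between the minima at the two ends of the path, in electronic energy at ωB97M-V/def2-TZVP//B3LYP-D3(BJ)/def2-SVP in the gas phase. The geometry level has an 11.0 kcal/mol reaction energy between the minima at the two ends of the path, in electronic energy at B3LYP-D3(BJ)/def2-SVP in the gas phase.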